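The bonds that have to be made and broken carry their atom labels in `CC(C)(C)Oc1ccc(-[c:1]2[n:2][s:6][c:5](=O)[o:3]2)o1>>CC(C)(C)Oc1ccc([C:1]#[N+:2][S-:6])o1.O=[C:5]=[O:3]`. The step drawn here, read from left to right, is a loss of carbon dioxide from a 1,3,4-oxathiazol-2-one to a nitrile sulfide.

Reactant first, for my own later use. It has two rings joined by one single bond. The five-membered heterocycle runs C1, N2, S6, C5, O3 and back to C1, with three heteroatoms among its five ring atoms. C1 is bonded to O3 and N2 and carries the furan ring as its third substituent. C5 is bonded to S6 and O3 and carries an exocyclic carbonyl oxygen, which has no label. The furan is substituted at both carbons next to its ring oxygen: one holds the heterocycle, the other a tert-butoxy group, an ether oxygen on a carbon with three methyl groups. The reactant has no formal charges.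

Now the changes. Two bonds break, C1-O3 and S6-C5, both in the heterocycle, so the ring is cut in two places. No bond forms between atoms that were apart. C1-N2 and C5-O3 are the two bonds that change order. The nitrogen-sulfur bond stays in place, and so does the bond joining C1 to the furan. The furan and the tert-butoxy group appear nowhere in the list of changes.

What is new in the organic product: C1 bears the furan and a triple bond to N2, N2 bears a formal plus charge, and S6, now terminal, bears a formal minus charge. In the other product, C5 bears two double bonds, one to O3 and one to the carbonyl oxygen.

Geometries from B3LYP-D3(BJ)/def2-SVP; on them electronic energies in the gas phase, barriers from the reactant at its lowest located minimum. Between B3LYP/def2-SVP and B3LYP-D3(BJ)/def2-SVP this step's barrier moves by -0.5 kcal/mol: from 32.6 kcal/mol to 32.1 kcal/mol. Over 170 steps of the class, computed alike, that change has a median of -0.2 kcal/mol; its middle eight tenths run from -0.4 kcal/mol to -0.1 kcal/mol: this step lies under the lower end of that span. Between B3LYP/def2-SVP and B3LYP-D3(BJ)/def2-SVP the class's median move is small, -0.2 kcal/mol: on a next step of this class computed alike it is the allowance that counts: 0.2 kcal/mol around the barrier at B3LYP/def2-SVP with the median added, as in eight of ten or more of these steps. This step's own sum, 32.4 kcal/mol, misses its barrier at B3LYP-D3(BJ)/def2-SVP by 0.3 kcal/mol: more than the allowance; without the median added the miss is 0.5 kcal/mol; this step is one of the 170 steps counted.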